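`C/[CH:4]=[N+:5](/C)[O-:7].C/[CH:1]=[CH:3]/CO`

Can you walk me through this reaction along its path, atom by atom?

Gladly, and we start with the bonds. Two bonds have to be made, C4-C1 and O7-C3, and you can read both off the reaction as drawn: `C/[CH:4]=[N+:5](/C)[O-:7].C/[CH:1]=[CH:3]/CO>>C[C@@H:4]1[N:5](C)[O:7][C@H:3](CO)[C@H:1]1C`. As drawn, from left to right, this step is a 1,3-dipolar cycloaddition of a nitrone to an alkene.

Now take each molecule in turn. In the one on the left, C4 is joined by a double bond to N5. N5 carries a methyl group and O7, with a formal positive charge on N5 and a formal negative charge on O7. C4 carries a methyl group and one hydrogen. In the alkene on the right, C1 and C3 share the double bond; C1 carries a methyl group and C3 a hydroxymethyl group. C4, N5 and O7 form a chain of three atoms, and C1 and C3 are the two atoms that close it. The new bonds tie O7 to the carbon bearing the hydroxymethyl group and C4 to the carbon bearing the methyl group.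

No bond breaks outright in the drawing. C4-N5 drops to a single bond, and C1-C3 drops to a single bond. The product as drawn is a five-membered ring. Read it atom by atom: N5 stands between C4 and O7 and bears a methyl group, with no formal charge on N5 or O7. C3 carries the hydroxymethyl group and is joined to O7 and C1, and C1 carries its methyl group and is joined to C4.

The transition state in the calculation has the endo shape. Along the path the bonds change in one stage.

Let us now put numbers on this. For the energies, unless something else is named, an energy here is an electronic energy at B3LYP-D3(BJ)/def2-SVP in the gas phase and a barrier is counted from the complex of the two partners. For the bonds, charges are IAO charges and bond orders are Wiberg bond orders in the IAO basis.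

Keep your eye on C4 and C1, and on O7 and C3. Once 3% of the stretch of the path in which the bonds change lies behind, the electronic energy at B3LYP-D3(BJ)/def2-SVP in the gas phase has come to 10.2 kcal/mol above the complex of the two partners; C4-C1 measures 2.68 Å (bond order 0.05), O7-C3 measures 2.57 Å (0.06).

Where does the transition state lie? The transition state is reached at 47% of the stretch of the path in which the bonds change.

How far have the two new bonds come there? The two forming bonds have made 40% of their change in bond order at the transition state, on average: by that measure (under 40% early, over 60% late) it is central; where it lies on the way, in per cent of the stretch, is another measure.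

How high does it stand? The calculation gives a barrier of 21.9 kcal/mol above the complex of the two partners, in electronic energy at B3LYP-D3(BJ)/def2-SVP in the gas phase. Beside that stands a barrier of 24.2 kcal/mol above the complex of the two partners, in electronic energy at ωB97M-V/def2-TZVP//B3LYP-D3(BJ)/def2-SVP in the gas phase.

Now return to C4-C1 and O7-C3. Once 51% of the stretch of the path in which the bonds change lies behind, the electronic energy at B3LYP-D3(BJ)/def2-SVP in the gas phase has come to 21.7 kcal/mol above the complex of the two partners; C4-C1 measures 2.07 Å (bond order 0.48), O7-C3 measures 2.13 Å (0.38).

At 51% of that stretch the path is not yet at its end: the energy there lies 36.6 kcal/mol above the minimum at the product end of the path. The step has a -14.9 kcal/mol reaction energy between the minima at the two ends of the path, in electronic energy at B3LYP-D3(BJ)/def2-SVP in the gas phase.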